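`CC(C)/[CH:1]=[S+:6]/[O-:8].C1CC1[CH:9]=[CH2:4]`

The question is what exchanging the cyclopropyl group on C9 for an allyl group does to the barrier and the transition state of this ring-forming step.

The single change is the group on the alkene carbon C9: a cyclopropyl group in one member, an allyl group in the other. The cyclopropyl member runs as `CC(C)/[CH:1]=[S+:6]/[O-:8].C1CC1[CH:9]=[CH2:4]>>CC(C)[C@@H:1]1[S:6][O:8][C@H:9](C2CC2)[CH2:4]1`, and the allyl member as `CC(C)/[CH:1]=[S+:6]/[O-:8].C=CC[CH:9]=[CH2:4]>>C=CC[C@H:9]1[O:8][S:6][C@@H:1](C(C)C)[CH2:4]1`. The partner `CC(C)/[CH:1]=[S+:6]/[O-:8]` is common to both, with the isopropyl group on C1, S6 in the middle of the dipole and O8 at its end.

From the drawings, two bonds form, C1-C4 and O8-C9. C4-C9 drops to a single bond. C1-S6 drops to a single bond as well. Each product carries a five-membered ring holding one sulfur, one oxygen and three carbons. The varied group stands directly on C9, an atom that gains a bond, and C4, the alkene neighbour of C9, gains a bond as well. The allyl group brings a second carbon-carbon double bond, which stands unchanged in the drawn product; the cyclopropyl ring also stands intact in its product.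

What is open? How high is the barrier in each member, what does the transition state look like in each, and where does each reaction end?

For the energies, unless the sentence names something else, read every energy as electronic energy at ωB97M-V/def2-TZVP on geometries from B3LYP-D3(BJ)/def2-SVP in the gas phase and every barrier as measured from the separated molecules. Next comes the barrier itself: going from the cyclopropyl member to the allyl member lowers the barrier in electronic energy above the separated molecules at ωB97M-V/def2-TZVP//B3LYP-D3(BJ)/def2-SVP in the gas phase by 1.8 kcal/mol, from 20.1 kcal/mol to 18.3 kcal/mol.

Now the transition state of each member. The reacting atoms C1, S6, O8, C9 and C4 form a ring of five atoms in both, and the calculation has it endo in both, with the varied group as the reference group. For the bonds and atoms that come next, the charges are IAO charges and the bond orders are of Wiberg's kind, in the IAO basis, at B3LYP-D3(BJ)/def2-SVP.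

The group stands on C9. The next bond to ask about is O8-C9, and beside it C1-C4. Which of the two has come further in the cyclopropyl member? C1-C4 is further along than O8-C9 at the transition state of the cyclopropyl member.

Do the members part ways in how far the two new bonds have come, in the charges on the atoms of those bonds, or in how evenly the bonds change? Side by side, the two members are about the same in the mean share of their change in bond order that the two forming bonds have made, the charge on C1, the charge on O8, the charge on C4, the charge on C9 and the synchronicity, all at the transition state. Where on the path does the saddle point lie? The transition state is early in both members.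

Where does each reaction end? In the calculation, the reaction energy in electronic energy between the separate, relaxed molecules of the two sides at ωB97M-V/def2-TZVP//B3LYP-D3(BJ)/def2-SVP in the gas phase for the allyl member, -38.9 kcal/mol, is lower than that for the cyclopropyl member, -37.3 kcal/mol.

Last comes the barrier from the method that produced the geometries: the barrier in electronic energy above the separated molecules at B3LYP-D3(BJ)/def2-SVP in the gas phase for the cyclopropyl member, 8.1 kcal/mol, and that for the allyl member, 7.3 kcal/mol, are about the same.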